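How does this ring come open, and how high is the climb on the way?

Begin with the bonds, and read them off the reaction as drawn: `CO[C@H:8]1[CH:4]=[C:2](C2CC2)[C:9]1=O>>CO/[CH:8]=[CH:4]/[C:2](C1CC1)=[C:9]=O`. C9-C8 breaks, and it is the one bond that goes. No new pair of atoms is joined anywhere. Three other bonds keep their atoms and change their order: C9-C2 rises to a double bond, C4-C8 rises to a double bond, and C2-C4 drops to a single bond.

Now go through the atoms one at a time, with a pencil if you like. The reactant is a four-membered carbon ring with a carbonyl group, a methoxy group and a cyclopropyl group on it. Going round it you meet C8, C4, C2 and C9. C9 is the carbonyl carbon: in the reactant it has single bonds to C8 and C2, and in the product it has double bonds to C2 and to its oxygen. C2 carries the cyclopropyl group in both structures; in the reactant its double bond goes to C4, and in the product its double bond goes to C9. C8 carries the methoxy group and a hydrogen in both structures; it is a stereocentre in the reactant, and in the product it is a doubly bonded carbon joined to C4. C4 keeps its hydrogen and sits in the middle of the chain in the product, with a single bond to C2. What was a ring in the reactant is an open chain in the product, running from the methoxy group through C8, C4 and C2 to C9 and its oxygen.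

As drawn, from left to right, this step is an electrocyclic ring opening of a cyclobutenone to a vinylketene.

So much for the drawings. Four questions are open. How high is the barrier? Where on the path does the transition state stand? Where does C9-C8 reach the middle of its change? And does the path go straight through, or does it stop somewhere on the way?

We need the terms in place for the walk. The level is B3LYP-D3(BJ)/def2-SVP in the gas phase and the energies are given in electronic energy, unless something else is named; a barrier is counted from the minimum at the reactant end of the path. Bond orders are Wiberg bond orders in the IAO basis.

The bond to keep an eye on is C9-C8, the one that breaks. On the climb, look at its length and at the order it still carries. At 25% of the stretch of the path in which the bonds change the electronic energy at B3LYP-D3(BJ)/def2-SVP in the gas phase is 12.6 kcal/mol above the minimum at the reactant end of the path, with C9-C8 at 1.77 Å (bond order 0.76).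

Next, go on up to the top of the barrier and ask where it lies. The transition state comes at 54% of the stretch of the path in which the bonds change. Judged by how far the bond changes have come, the transition state is central. The calculation gives a barrier in electronic energy above the minimum at the reactant end of the path at B3LYP-D3(BJ)/def2-SVP in the gas phase that comes to 22.0 kcal/mol. Beside it stands a barrier in electronic energy above the minimum at the reactant end of the path at ωB97M-V/def2-TZVP//B3LYP-D3(BJ)/def2-SVP in the gas phase that comes to 26.1 kcal/mol.

And the middle of the change in C9-C8? C9-C8 reaches half of its change at 51% of the stretch of the path in which the bonds change.

What about stops along the way? The path runs in one stage.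

Now go over the top and look at C9-C8 once more. At 96% of the stretch of the path in which the bonds change the electronic energy at B3LYP-D3(BJ)/def2-SVP in the gas phase is 9.9 kcal/mol above the minimum at the reactant end of the path, with C9-C8 at 2.54 Å (bond order 0.08). At 96% of that stretch the path is not yet at its end: the energy there lies 12.7 kcal/mol above the minimum at the product end of the path. The step has a reaction energy in electronic energy between the minima at the two ends of the path at B3LYP-D3(BJ)/def2-SVP in the gas phase that comes to -2.8 kcal/mol.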